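The forecaster could see the two structures and the bonds that change, and could see no number from the calculation: no energy, no length, no bond order. The reaction as drawn is `Cl[C:3]#[N+:6][N-:1]c1ccccc1.CN(C)[CH:8]=[CH2:5]>>CN(C)[C@H:8]1[C:3](Cl)=[N:6][N:1](c2ccccc2)[CH2:5]1`. As drawn, from left to right, this step is a 1,3-dipolar cycloaddition of a nitrile imine to an alkene. Partner A is `Cl[C:3]#[N+:6][N-:1]c1ccccc1`, which bears N1, C3 and N6, and partner B is `[CH2:5]=[CH:8]N(C)C`, which bears C5 and C8.

Reading the drawing, C3 carries the chlorine, N1 carries the phenyl ring, and N6 links the two. C8 carries the dimethylamino group, and C5 is the methylene end of the double bond. Two bonds form, C3-C8 and N1-C5, and C8-C5 drops to a single bond. The product has a five-membered ring with two nitrogens side by side, and the chlorine stays on a ring carbon that is double-bonded to nitrogen.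

The forecaster judged partner A to be a reactive dipole of high energy and partner B to be an electron-rich enamine. The forecaster reasoned that the frontier gap between them would be small, so the barrier should be low. The forecaster assumed that the step would release energy, and it reasoned that the transition state should be early. Both forming bonds should still be stretched well past their final lengths at that point. The forecaster pictured N1 as the nucleophilic end of the dipole and mistook C5, which is really the nucleophilic carbon of the enamine, for the electrophilic end of partner B, and it reasoned from this that N1-C5 would be the more advanced bond. C3-C8 was expected to lag and stay long.

Now the calculation takes over, and what follows is electronic energy at ωB97M-V/def2-TZVP on geometries from B3LYP-D3(BJ)/def2-SVP in the gas phase, with each barrier counted from the separated molecules, wherever nothing else is named. The two molecules meet over a 4.2 kcal/mol barrier above the separated molecules, in electronic energy at ωB97M-V/def2-TZVP//B3LYP-D3(BJ)/def2-SVP in the gas phase. The blind forecast of 9.0 kcal/mol for the barrier in electronic energy above the separated molecules at ωB97M-V/def2-TZVP//B3LYP-D3(BJ)/def2-SVP in the gas phase was 4.8 kcal/mol too high.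

Getting the two molecules into shape has a price, and the electronic distortion energy of partner B at B3LYP-D3(BJ)/def2-SVP in the gas phase, 3.2 kcal/mol, is smaller than that of partner A, 11.4 kcal/mol. Set against that price is an electronic interaction energy of -15.2 kcal/mol between the two distorted partners at the transition state at B3LYP-D3(BJ)/def2-SVP in the gas phase. Over the whole step the calculation has a reaction energy of -71.0 kcal/mol between the separate, relaxed molecules of the two sides, in electronic energy at ωB97M-V/def2-TZVP//B3LYP-D3(BJ)/def2-SVP in the gas phase. Between the two ends of the step, the path runs in one stage.

The transition state itself comes next. The optimised structure has C3-C8 measuring 2.46 Å at the transition state. The forecast of 2.55 Å for C3-C8 was 0.09 Å too long, which counts as a hit. The other new bond appears with N1-C5 measuring 2.33 Å. The forecast of 2.10 Å for N1-C5 was 0.23 Å too short. In the finished ring the calculation has C3-C8 measuring 1.53 Å at the product end of the path and N1-C5 measuring 1.46 Å.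

Bond orders and charges come in here, and charges are IAO charges and bond orders are Wiberg bond orders in the IAO basis, at B3LYP-D3(BJ)/def2-SVP. The frontier orbitals of the two partners stand like this: the gap from the HOMO of partner A to the LUMO of partner B at B3LYP-D3(BJ)/def2-SVP, 7.2 eV, is larger than the gap from the HOMO of partner B to the LUMO of partner A at B3LYP-D3(BJ)/def2-SVP, 2.8 eV. As for the charge between the molecules, partner B has given up 0.15 e of charge at the transition state, and partner A has taken up 0.15 e of charge at the transition state. The bonds already present in the molecules respond as well, with a C8-C5 bond order of 1.54 at the transition state and an N6-N1 bond order of 1.38. For the two new bonds, the bond order of C3-C8 at the transition state, 0.20, and that of N1-C5, 0.24, are about the same. C3-C8 has covered 21% of the way to its product bond order at the transition state, and N1-C5 has covered 25% of the way to its product bond order. On average the two forming bonds stand at 23% of their change in bond order. The blind forecast that the transition state would be early holds: this is an early transition state.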